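The question: which bonds change, and at which atoms, in `O=c1o[cH:1][cH:7][cH:6][cH:9]1.CC(C)/[CH:5]=[CH:2]/C>>CC(C)[C@H:5]1[C@H:1]2OC(=O)[C@H:9]([CH:6]=[CH:7]2)[C@@H:2]1C`, and how is the barrier of this step to be read?

In the pyrone `O=c1o[cH:1][cH:7][cH:6][cH:9]1`, C1 carries the ring oxygen and one hydrogen, and C9 carries the ring carbonyl carbon and one hydrogen; C7 and C6 lie between them, with one hydrogen each. In the alkene `CC(C)/[CH:5]=[CH:2]/C`, C5 carries an isopropyl group and C2 a methyl group, with one hydrogen on each. As drawn, from left to right, this step is a Diels-Alder reaction of a 2-pyrone with an alkene.

C9-C2 forms, linking the carbon next to the carbonyl group to the methyl-bearing alkene carbon, and C1-C5 forms, linking the carbon on the ring oxygen to the isopropyl-bearing alkene carbon. In the pyrone as drawn, C7-C1 and C9-C6 are the double bonds: each drops to a single bond, and C6-C7 rises to a double bond. C2-C5 drops to a single bond. New in `CC(C)[C@@H:5]1[C@@H:2](C)[C@H:9]2[CH:6]=[CH:7][C@@H:1]1OC2=O` is a six-membered carbon ring made of C1, C5, C2, C9, C6 and C7, bridged between C1 and C9 by the ring oxygen and the carbonyl carbon. C1, C9, C5 and C2 are now stereocentres as drawn, each bearing one hydrogen.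

The two barriers are taken from the separated molecules; one level serves throughout, B3LYP-D3(BJ)/def2-SVP, for geometries and harmonic frequencies too; free energies are for ideal gases at 1 atm each, 298.15 K; in this class two molecules meet at the saddle point. A free energy of activation holds more than the electronic barrier: the changes in zero-point energy and thermal enthalpy, and the entropy change times minus the temperature. This step's barrier goes from 18.3 kcal/mol in electronic energy to 34.1 kcal/mol in free energy: by +15.8 kcal/mol. Taken alone the entropy term amounts to +14.9 kcal/mol; joining two freely moving molecules into one unit at the saddle point trades translation and rotation for vibration. 180 steps counted for the class: a median correction of +15.5 kcal/mol, four in five between +14.8 kcal/mol and +16.3 kcal/mol; this step's correction lies inside that range. With only the electronic barrier of a further step in hand: add 15.5 kcal/mol, keep 0.8 kcal/mol as margin; at least four of five counted steps lay inside. Checked on this step itself: 33.8 kcal/mol from the rule, 34.1 kcal/mol from the calculation, a distance of 0.3 kcal/mol, inside the margin.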